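`CO[C:8]([CH:4]=[CH2:6])=[CH2:1].C/[CH:7]=[CH:5]/C#N`

Look at the dienophile `C/[CH:7]=[CH:5]/C#N`: C7 carries a methyl group, C5 carries a cyano group, and those two carbons make up the double bond that reacts. The diene side is a chain of four carbons, C1, C8, C4 and C6, with its double bonds at C8-C1 and C6-C4. C1 and C6 are bare methylene ends. C4 bears one hydrogen and nothing else. C8 is the inner carbon that carries the group I vary. That group stands right next to the methylene end C1, and C4 lies between C8 and the other end, C6.

Take the methoxy member as the drawn example: `CO[C:8]([CH:4]=[CH2:6])=[CH2:1].C/[CH:7]=[CH:5]/C#N>>CO[C:8]1=[CH:4][CH2:6][C@@H:5](C#N)[C@H:7](C)[CH2:1]1`. All five members make the same changes. Two bonds form, C6-C5 and C1-C7, and they close a ring of six carbons. C4-C8 rises to a double bond. C6-C4 drops to a single bond, as do C8-C1 and C5-C7. Walk round the product ring from C8: C1, C7, C5, C6, C4, and back to C8. The varied group ends up on the ring double bond, on the carbon straight across the ring from C5 and its cyano group. The methyl group on C7 is two ring bonds away from C8.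

The dienophile stays the same throughout, and only the group on C8 changes. The five dienes are the methoxy member `[CH2:6]=[CH:4][C:8](=[CH2:1])OC`, the trifluoromethyl member `[CH2:6]=[CH:4][C:8](=[CH2:1])C(F)(F)F`, the chloro member `[CH2:6]=[CH:4][C:8](=[CH2:1])Cl`, the cyano member `[CH2:6]=[CH:4][C:8](=[CH2:1])C#N` and the fluoro member `[CH2:6]=[CH:4][C:8](=[CH2:1])F`. Sorted by the atom bound to C8, they fall into three sets: oxygen in the methoxy member, a halogen in the chloro and fluoro members, and carbon in the cyano and trifluoromethyl members. In the cyano group that carbon is triple-bonded to nitrogen, and in the trifluoromethyl group it bears three fluorines.

Before any energy, here is what one would expect from the structures alone. The forecaster reasoned that the cyano group on the dienophile would make this a normal case. The forecaster reasoned that the barrier would fall as the diene got richer and would rise as it got poorer. The forecaster expected the lowest barrier from the methoxy group because its lone pair would push density onto C1. The forecaster reasoned that fluoro would come second because its mix of inductive pull and lone-pair donation would leave the diene close to unsubstituted. The forecaster judged that chloro would sit just above fluoro because of its weaker donation and its larger size at the inner carbon. The cyano group should raise the barrier noticeably because it would withdraw by conjugation. The forecaster expected the highest barrier of the five from the trifluoromethyl group because it would withdraw strongly with no conjugative way to compensate.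

Convention for everything below: the level is ωB97M-V/def2-TZVP//B3LYP-D3(BJ)/def2-SVP in the gas phase and the energies are given in electronic energy, unless something else is named; a barrier is counted from the separated molecules.

The blind forecast that the barriers would rise in the order the methoxy member, the fluoro member, the chloro member, the cyano member and the trifluoromethyl member does not hold: in rising order of the barrier in electronic energy above the separated molecules at ωB97M-V/def2-TZVP//B3LYP-D3(BJ)/def2-SVP in the gas phase: the trifluoromethyl member, 20.8 kcal/mol; the chloro member, 22.0 kcal/mol, and the cyano member, 22.0 kcal/mol, and the methoxy member, 22.2 kcal/mol, and the fluoro member, 23.0 kcal/mol, about the same.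

Put as one spread, the five members cover a range of 2.2 kcal/mol between the lowest and the highest value of the barrier in electronic energy above the separated molecules at ωB97M-V/def2-TZVP//B3LYP-D3(BJ)/def2-SVP in the gas phase in the series.

Which other quantity moves from member to member? Start with the reaction energy.

In rising order of the reaction energy in electronic energy between the separate, relaxed molecules of the two sides at ωB97M-V/def2-TZVP//B3LYP-D3(BJ)/def2-SVP in the gas phase: the trifluoromethyl member, -48.7 kcal/mol; the chloro member, -46.8 kcal/mol, and the cyano member, -46.8 kcal/mol, and the methoxy member, -46.4 kcal/mol, and the fluoro member, -45.9 kcal/mol, about the same.

On to the geometry at the saddle point, one new bond at a time. In rising order of the length of C1-C7 at the transition state: the methoxy member, 2.08 Å; the chloro member, 2.14 Å, and the cyano member, 2.14 Å, and the fluoro member, 2.15 Å, and the trifluoromethyl member, 2.15 Å, about the same. The other new bond, at the cyano end of the dienophile, is the next thing to read. Going through the members gives C6-C5 measuring 2.51 Å at the transition state of the methoxy member, C6-C5 measuring 2.42 Å at the transition state of the cyano member and C6-C5 measuring 2.39 Å at the transition state of the chloro member. The remaining two give C6-C5 measuring 2.39 Å at the transition state of the trifluoromethyl member and C6-C5 measuring 2.37 Å at the transition state of the fluoro member.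

Lengths are one view, and the change in bond order is another. For that view, bond orders are Wiberg bond orders in the IAO basis, at B3LYP-D3(BJ)/def2-SVP. The transition state is early in all five members. Take the methoxy member: C6-C5 has made 25% of its change in bond order at the transition state of the methoxy member, and C1-C7 has made 47% of its change in bond order. C1-C7 is further along than C6-C5 at the transition state of the methoxy member. The same two bonds in the cyano member: C6-C5 has made 27% of its change in bond order at the transition state of the cyano member, and C1-C7 has made 42% of its change in bond order. Chloro next: C6-C5 has made 29% of its change in bond order at the transition state of the chloro member, and C1-C7 has made 42% of its change in bond order. Then the other halogen: C6-C5 has made 30% of its change in bond order at the transition state of the fluoro member, and C1-C7 has made 42% of its change in bond order. And the group with three fluorines: C6-C5 has made 29% of its change in bond order at the transition state of the trifluoromethyl member, and C1-C7 has made 40% of its change in bond order.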